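In `C[C:8]#[N+:7][N-:1]c1ccccc1` a methyl group sits on C8 and a phenyl ring on N1, and the chain of reacting atoms runs from C8 through N7 to N1, with a formal positive charge on N7 and a formal negative charge on N1. In `CC[C:4]#[CH:9]` an ethyl group sits on C4, while C9, the other alkyne carbon, carries a hydrogen atom. Of the four atoms that join up, three carry a carbon substituent and C9 carries hydrogen. The step as drawn is `C[C:8]#[N+:7][N-:1]c1ccccc1.CC[C:4]#[CH:9]>>CC[c:4]1[c:8](C)[n:7][n:1](-c2ccccc2)[cH:9]1`. The step drawn here, read from left to right, is a 1,3-dipolar cycloaddition of a nitrile imine to an alkyne. Two bonds form, C8-C4 and N1-C9, and they close a five-membered ring of C4, C8, N7, N1 and C9. C8-N7 and C4-C9, both drawn as triple bonds on the left, stand as ring bonds on the right. In the product the methyl and ethyl groups occupy neighbouring ring carbons, and the phenyl ring remains on N1.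

The saddle point of this step and the minima on both sides were optimised at B3LYP-D3(BJ)/def2-SVP; every other level in this account is a single point on those structures. How high is the barrier at the level of the optimisation, what does each single point give for it, and what reaction energy goes with each? The setting, unless another is named: electronic energy, B3LYP-D3(BJ)/def2-SVP, the gas phase, with a barrier measured from the separated molecules. The optimised structures carry a 5.4 kcal/mol barrier above the separated molecules, in electronic energy at B3LYP-D3(BJ)/def2-SVP in the gas phase. The first single point gives an 8.9 kcal/mol barrier above the separated molecules, in electronic energy at M06-2X/6-311+G(d,p)//B3LYP-D3(BJ)/def2-SVP in the gas phase. The second gives a 10.7 kcal/mol barrier above the separated molecules, in electronic energy at M06-2X/def2-TZVP//B3LYP-D3(BJ)/def2-SVP in the gas phase. The third gives a 6.9 kcal/mol barrier above the separated molecules, in electronic energy at PBE0-D3(BJ)/def2-TZVP//B3LYP-D3(BJ)/def2-SVP in the gas phase.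

Now the reaction energies, in the same order. The step starts with a -105.6 kcal/mol reaction energy between the separate, relaxed molecules of the two sides, in electronic energy at B3LYP-D3(BJ)/def2-SVP in the gas phase. The first single point yields a -104.5 kcal/mol reaction energy between the separate, relaxed molecules of the two sides, in electronic energy at M06-2X/6-311+G(d,p)//B3LYP-D3(BJ)/def2-SVP in the gas phase. Next stands a -102.9 kcal/mol reaction energy between the separate, relaxed molecules of the two sides, in electronic energy at M06-2X/def2-TZVP//B3LYP-D3(BJ)/def2-SVP in the gas phase. The third single point yields a -109.5 kcal/mol reaction energy between the separate, relaxed molecules of the two sides, in electronic energy at PBE0-D3(BJ)/def2-TZVP//B3LYP-D3(BJ)/def2-SVP in the gas phase.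

How far does each barrier lie from that of the optimisation level? For the first single point, set against B3LYP-D3(BJ)/def2-SVP, M06-2X/6-311+G(d,p)//B3LYP-D3(BJ)/def2-SVP raises the barrier, counted from the separated molecules, by 3.5 kcal/mol; both barriers are in electronic energy in the gas phase. For the second, set against B3LYP-D3(BJ)/def2-SVP, M06-2X/def2-TZVP//B3LYP-D3(BJ)/def2-SVP raises the barrier, counted from the separated molecules, by 5.3 kcal/mol; both barriers are in electronic energy in the gas phase. For the third, set against B3LYP-D3(BJ)/def2-SVP, PBE0-D3(BJ)/def2-TZVP//B3LYP-D3(BJ)/def2-SVP raises the barrier, counted from the separated molecules, by 1.5 kcal/mol; both barriers are in electronic energy in the gas phase.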